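One group is changed. The nitro member carries a nitro group where the chloro member carries a chlorine atom, and the rest of the two structures is identical. The reaction of the nitro member is drawn as `O=[C:1]=[C:3](F)F.CC(C)([N+](=O)[O-])[C:4]#[CH:8]>>CC(C)([N+](=O)[O-])[C:4]1=[CH:8][C:1](=O)[C:3]1(F)F`. The two alkyne partners are `[CH:8]#[C:4]C(C)(C)[N+](=O)[O-]` and `[CH:8]#[C:4]C(C)(C)Cl`, and each meets the same molecule, `O=[C:1]=[C:3](F)F`. Reading the labels, two bonds form in each reaction, C3-C4 and C1-C8. C3 bears the two fluorine atoms, C1 bears the oxygen atom, C8 is the alkyne carbon that carries hydrogen, and C4 is the other alkyne carbon. The varied group stands on the carbon that also bears two methyl groups, and that carbon is bonded to C4. Neither the group nor its carbon gains or loses a bond in the reaction: the change sits on the neighbour of a reacting atom.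

What does the exchange do to the barrier? Does it show at the new bond on C4, at C1-C8, or at neither? The setting, unless another is named: electronic energy, ωB97M-V/def2-TZVP//B3LYP-D3(BJ)/def2-SVP, the gas phase, with a barrier measured from the separated molecules. In the calculation, going from the chloro member to the nitro member raises the barrier in electronic energy above the separated molecules at ωB97M-V/def2-TZVP//B3LYP-D3(BJ)/def2-SVP in the gas phase by 1.1 kcal/mol, from 6.4 kcal/mol to 7.5 kcal/mol.

Then the transition states, one member at a time. Bond orders are Wiberg bond orders in the IAO basis and charges are IAO charges, at B3LYP-D3(BJ)/def2-SVP. The change stands beside C4. The bond to ask about next is C3-C4, and C1-C8 stands beside it in each question. How long are these two contacts? C3-C4 at the transition state of the nitro member, 2.81 Å, is longer than C1-C8, 1.96 Å, and C1-C8 at the transition state of the chloro member, 1.98 Å, is shorter than C3-C4, 2.81 Å. Which of the two new bonds has come further in each member? At the transition state of the nitro member, C3-C4 is less advanced than C1-C8, and at the transition state of the chloro member, C3-C4 is less advanced than C1-C8. And where does the saddle point lie along the path? The transition state is early in both members. Setting the members against each other, the two members are about the same in the C3-C4 distance, the C1-C8 distance, the charge on C3, the charge on C1, the charge on C8 and the charge on C4, all at the transition state.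

The step ends in the products `CC(C)([C:4]1=[CH:8][C:1](=O)[C:3]1(F)F)[N+](=O)[O-]` and `CC(C)(Cl)[C:4]1=[CH:8][C:1](=O)[C:3]1(F)F`. Each holds a ring of four carbon atoms. In each, C3-C1 drops to a single bond and C4-C8 drops from a triple to a double bond. For the end of the step, the reaction energy in electronic energy between the separate, relaxed molecules of the two sides at ωB97M-V/def2-TZVP//B3LYP-D3(BJ)/def2-SVP in the gas phase for the chloro member, -75.8 kcal/mol, and that for the nitro member, -75.0 kcal/mol, are about the same. The barrier can also be read from the method that gave the structures: the barrier in electronic energy above the separated molecules at B3LYP-D3(BJ)/def2-SVP in the gas phase for the chloro member, 1.4 kcal/mol, and that for the nitro member, 2.4 kcal/mol, are about the same.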